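`C[C:7](=[CH2:5])[C:1](F)=[CH2:8].c1cncc(C[CH:9]=[O:3])c1`

Along the carbon chain C5, C7, C1, C8, a methyl group sits on C7 and a fluorine on C1, while both ends, C5 and C8, are methylene carbons. In the partner, C9 is an aldehyde carbon doubly bonded to O3 and joined to a methylene group that carries a pyridine ring. The reaction as drawn is `C[C:7](=[CH2:5])[C:1](F)=[CH2:8].c1cncc(C[CH:9]=[O:3])c1>>C[C:7]1=[C:1](F)[CH2:8][C@H:9](Cc2cccnc2)[O:3][CH2:5]1`. The step drawn here, read from left to right, is a hetero-Diels-Alder reaction of a diene with a heterodienophile. The new bonds C8-C9 and C5-O3 form and close a six-membered ring. C9-O3, C8-C1 and C7-C5 each drop to a single bond, and C1-C7 rises to a double bond. The path studied is the exo one, with six reacting atoms in a ring at the saddle point.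

The forecaster reasoned that an ordinary aliphatic aldehyde without a Lewis acid would be a reluctant dienophile. The forecaster thought that carbon-oxygen pi bonds would engage dienes less readily than activated alkenes. The barrier should be governed mainly by the intrinsic difficulty of adding to a carbonyl. The forecaster reasoned that the reaction would be downhill and less so than an all-carbon cycloaddition, because the carbonyl pi bond given up should be strong.

Here the level is ωB97M-V/def2-TZVP//B3LYP-D3(BJ)/def2-SVP in the gas phase, energies are told in electronic energy and a barrier is measured from the separated molecules, save where something else is named. The saddle point stands at a barrier of 23.4 kcal/mol above the separated molecules, in electronic energy at ωB97M-V/def2-TZVP//B3LYP-D3(BJ)/def2-SVP in the gas phase. On the height of this climb, the blind forecast of 27.0 kcal/mol for the barrier in electronic energy above the separated molecules at ωB97M-V/def2-TZVP//B3LYP-D3(BJ)/def2-SVP in the gas phase came out 3.6 kcal/mol too high.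

The kind of energy comes next. With zero-point energy, the same saddle point comes to a barrier of 25.2 kcal/mol above the separated molecules, in electronic energy with zero-point energy at ωB97M-V/def2-TZVP//B3LYP-D3(BJ)/def2-SVP in the gas phase. Enthalpy puts it at a barrier of 24.6 kcal/mol above the separated molecules, in enthalpy at ωB97M-V/def2-TZVP//B3LYP-D3(BJ)/def2-SVP in the gas phase. The free energy of activation is the difference in free energy between the saddle point and the separated molecules at a chosen temperature and standard state. The harmonic treatment gives a barrier of 38.5 kcal/mol above the separated molecules, in free energy (harmonic, 1 atm) at ωB97M-V/def2-TZVP//B3LYP-D3(BJ)/def2-SVP in the gas phase. Treating the low modes after Grimme gives a barrier of 39.3 kcal/mol above the separated molecules, in free energy (low modes after Grimme, 1 atm) at ωB97M-V/def2-TZVP//B3LYP-D3(BJ)/def2-SVP in the gas phase. A change of standard state leads, in the harmonic treatment, to a barrier of 36.6 kcal/mol above the separated molecules, in free energy (harmonic, 1 M) at ωB97M-V/def2-TZVP//B3LYP-D3(BJ)/def2-SVP in the gas phase. With the low modes after Grimme, that standard state leads to a barrier of 37.4 kcal/mol above the separated molecules, in free energy (low modes after Grimme, 1 M) at ωB97M-V/def2-TZVP//B3LYP-D3(BJ)/def2-SVP in the gas phase.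

The geometries now stay fixed while the method changes. Level after level on the same structures (the saddle point and the minima on both sides, from B3LYP-D3(BJ)/def2-SVP), the barrier in electronic energy above the separated molecules in the gas phase reads 17.3 kcal/mol at B3LYP-D3(BJ)/def2-SVP, 21.4 kcal/mol at B3LYP-D3(BJ)/def2-TZVP, 20.1 kcal/mol at M06-2X/6-31G(d), 24.0 kcal/mol at ωB97X-D/def2-TZVP and 23.4 kcal/mol at ωB97M-V/def2-TZVP. Taking the levels one at a time, going from B3LYP-D3(BJ)/def2-SVP to B3LYP-D3(BJ)/def2-TZVP//B3LYP-D3(BJ)/def2-SVP, in electronic energy in the gas phase, raises the barrier, counted from the separated molecules, by 4.1 kcal/mol. In the same way, going from B3LYP-D3(BJ)/def2-SVP to M06-2X/6-31G(d)//B3LYP-D3(BJ)/def2-SVP, in electronic energy in the gas phase, raises the barrier, counted from the separated molecules, by 2.8 kcal/mol. Finally, going from B3LYP-D3(BJ)/def2-SVP to ωB97X-D/def2-TZVP//B3LYP-D3(BJ)/def2-SVP, in electronic energy in the gas phase, raises the barrier, counted from the separated molecules, by 6.7 kcal/mol.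

What remains is where the step leads. The step has a -29.4 kcal/mol reaction energy between the separate, relaxed molecules of the two sides, in electronic energy at ωB97M-V/def2-TZVP//B3LYP-D3(BJ)/def2-SVP in the gas phase. The blind forecast of -16.0 kcal/mol for the reaction energy in electronic energy between the separate, relaxed molecules of the two sides at ωB97M-V/def2-TZVP//B3LYP-D3(BJ)/def2-SVP in the gas phase came out 13.4 kcal/mol too high. The path shows a -22.5 kcal/mol reaction energy between the minima at the two ends of the path, in electronic energy at B3LYP-D3(BJ)/def2-SVP in the gas phase. Its minima give a -24.9 kcal/mol reaction energy between the minima at the two ends of the path, in electronic energy at ωB97M-V/def2-TZVP//B3LYP-D3(BJ)/def2-SVP in the gas phase.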